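In the azomethine ylide `CC/[CH:3]=[N+:1](/C)[CH2-:7]` the carbon C3 carries an ethyl group and one hydrogen, C7 is a methylene end with a formal negative charge, and N1 between them bears a methyl group and a formal positive charge. C3 and N1 are joined by a double bond as drawn. In the alkyne `c1cc([C:6]#[CH:2])co1` the carbon C6 bears the furan ring, and C2 at the end of the triple bond carries one hydrogen. Each molecule thus has a substituted and an unsubstituted carbon at its reacting ends: C3 and C7 in the ylide, C6 and C2 in the alkyne. These ends can meet in two ways, and each way closes a ring of five atoms made up of N1, C3, C2, C6 and C7.

On the path of the substituted carbon at the unsubstituted carbon, two bonds form, C3-C2 and C7-C6: `CC/[CH:3]=[N+:1](/C)[CH2-:7].c1cc([C:6]#[CH:2])co1>>CC[C@H:3]1[N:1](C)[CH2:7][C:6](c2ccoc2)=[CH:2]1`. Its product is `CC[C@@H:3]1[CH:2]=[C:6](c2ccoc2)[CH2:7][N:1]1C`, in which the ethyl group and the furan ring stand on ring carbons that are not bonded to each other. On the path of the substituted carbon at the substituted carbon, the two bonds that form are C3-C6 and C7-C2: `CC/[CH:3]=[N+:1](/C)[CH2-:7].c1cc([C:6]#[CH:2])co1>>CC[C@H:3]1[N:1](C)[CH2:7][CH:2]=[C:6]1c1ccoc1`. Its product is `CC[C@@H:3]1[C:6](c2ccoc2)=[CH:2][CH2:7][N:1]1C`, in which the same two groups stand on the neighbouring ring carbons C3 and C6. In both products C3-N1 drops to a single bond, and the former triple bond between C2 and C6 is a double bond in the ring.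

From the structures one would expect the choice between these pairings to rest on the two ends of each molecule. The forecaster reasoned that the ethyl-bearing C3 would have the larger coefficient in the filled frontier orbital of the ylide. It reasoned that the furan ring would spread the empty orbital of the alkyne and shrink the coefficient on C6, which would leave the larger coefficient on C2. Orbital matching should then pair C3 with C2 and the smaller C7 end with C6. The forecaster expected that closing C3 onto C6 would bring the ethyl group and the furan ring into contact, while the forecaster thought that the other pairing would keep each group across from a hydrogen. The forecaster expected that the path joining C3 to C2 would have the lower barrier.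

Here the level is ωB97M-V/def2-TZVP//B3LYP-D3(BJ)/def2-SVP in the gas phase, energies are told in electronic energy and a barrier is measured from the separated molecules, save where something else is named. On the two barriers, the blind forecast that the substituted carbon at unsubstituted carbon path would have the lower barrier does not hold: the barrier in electronic energy above the separated molecules at ωB97M-V/def2-TZVP//B3LYP-D3(BJ)/def2-SVP in the gas phase on the substituted carbon at substituted carbon path, 1.6 kcal/mol, and that on the substituted carbon at unsubstituted carbon path, 2.4 kcal/mol, are about the same.

At the transition state of each path the reacting atoms form a ring of five atoms. By bond order is meant the Wiberg bond order in the IAO basis, at B3LYP-D3(BJ)/def2-SVP. On the path joining C3 to C2 the optimised structure has C3-C2 at 2.43 Å and C7-C6 at 2.61 Å at the transition state of the substituted carbon at unsubstituted carbon path, and on average the two forming bonds stand at 19% of their change in bond order. On the path joining C3 to C6 the saddle point shows C3-C6 at 2.61 Å and C7-C2 at 2.42 Å at the transition state of the substituted carbon at substituted carbon path, and on average the two forming bonds stand at 18% of their change in bond order.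

Side by side, the barrier in electronic energy above the separated molecules at ωB97M-V/def2-TZVP//B3LYP-D3(BJ)/def2-SVP in the gas phase of the substituted carbon at unsubstituted carbon path and that of the substituted carbon at substituted carbon path lie 0.8 kcal/mol apart, which counts as about the same. The substituted carbon at substituted carbon path and the substituted carbon at unsubstituted carbon path lie too close to name a winner.

The position of the saddle points along the two paths comes next: the transition state is early in both paths. The synchronicity sets the two structures beside each other: the synchronicity at the transition state of the substituted carbon at substituted carbon path, 0.81, is smaller than that at the transition state of the substituted carbon at unsubstituted carbon path, 0.89. For the two ring products drawn above, the reaction energy in electronic energy between the separate, relaxed molecules of the two sides at ωB97M-V/def2-TZVP//B3LYP-D3(BJ)/def2-SVP in the gas phase on the substituted carbon at substituted carbon path, -86.8 kcal/mol, and that on the substituted carbon at unsubstituted carbon path, -86.6 kcal/mol, are about the same. A final comparison concerns the two barriers: the barrier in electronic energy above the separated molecules at B3LYP-D3(BJ)/def2-SVP in the gas phase on the substituted carbon at unsubstituted carbon path, -0.7 kcal/mol, is higher than that on the substituted carbon at substituted carbon path, -1.8 kcal/mol.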